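`C[CH:8]=[N+:3]=[N-:9].c1cc([C:1]#[CH:5])co1`

Start with what you can see on the drawing. C8 in `C[CH:8]=[N+:3]=[N-:9]` carries a methyl group and one hydrogen, and it is bonded to N3, with N9 at the end of the chain. C1 in `c1cc([C:1]#[CH:5])co1` carries the furan ring, and its partner C5 carries one hydrogen. Put the two side by side and you get `C[CH:8]=[N+:3]=[N-:9].c1cc([C:1]#[CH:5])co1>>C[C@@H:8]1[N:3]=[N:9][CH:5]=[C:1]1c1ccoc1`.

The step drawn here, read from left to right, is a 1,3-dipolar cycloaddition of a diazo compound to an alkyne.

What has to change? Two bonds form, C8-C1 and N9-C5. C8-N3 drops to a single bond, and C1-C5, drawn triple, ends as a double bond. The product ring has five atoms.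

What would you expect from the structures alone? The forecaster reasoned that the methyl group would raise the dipole's filled orbital and that the furan ring would lower the alkyne's empty one. From that picture C8 should prefer to bond to C5. The forecaster judged that joining C8 to C1 would fight that preference and would press the methyl group against the furan ring. The barrier should therefore stand above that of the other orientation, while two reactive partners should keep it within bounds. For the energy of the whole step, the forecaster reasoned that a triple bond and the dipole's cumulated pi system would be traded for two new sigma bonds in a new ring. It expected the step to run steeply downhill, though less steeply than if the ring formed were aromatic.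

So how high is the climb? From here on, energies are given in electronic energy at ωB97M-V/def2-TZVP//B3LYP-D3(BJ)/def2-SVP in the gas phase and a barrier is counted from the separated molecules, unless something else is named. The calculation arrives at a barrier of 14.7 kcal/mol in electronic energy above the separated molecules at ωB97M-V/def2-TZVP//B3LYP-D3(BJ)/def2-SVP in the gas phase. The blind forecast of 15.0 kcal/mol for the barrier in electronic energy above the separated molecules at ωB97M-V/def2-TZVP//B3LYP-D3(BJ)/def2-SVP in the gas phase was 0.3 kcal/mol too high, which counts as a hit.

Does the figure depend on the level you pick? Look at all four: on the geometries optimised at B3LYP-D3(BJ)/def2-SVP, the saddle point's and those of the minima on both sides, the barrier in electronic energy above the separated molecules in the gas phase comes to 11.9 kcal/mol at B3LYP-D3(BJ)/def2-SVP, 12.6 kcal/mol at PBE0-D3(BJ)/def2-TZVP, 14.9 kcal/mol at ωB97X-D/6-311+G(d,p) and 14.7 kcal/mol at ωB97M-V/def2-TZVP. Now take the shifts one at a time. Going from B3LYP-D3(BJ)/def2-SVP to PBE0-D3(BJ)/def2-TZVP//B3LYP-D3(BJ)/def2-SVP, in electronic energy in the gas phase, moves the barrier, counted from the separated molecules, by 0.7 kcal/mol: the two values count as about the same. Going from B3LYP-D3(BJ)/def2-SVP to ωB97X-D/6-311+G(d,p)//B3LYP-D3(BJ)/def2-SVP, in electronic energy in the gas phase, raises the barrier, counted from the separated molecules, by 3.0 kcal/mol.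

Where does the step lead? The calculation finds a reaction energy that comes to -54.8 kcal/mol in electronic energy between the minima at the two ends of the path at ωB97M-V/def2-TZVP//B3LYP-D3(BJ)/def2-SVP in the gas phase. Beside it stands a reaction energy that comes to -51.6 kcal/mol in electronic energy between the minima at the two ends of the path at B3LYP-D3(BJ)/def2-SVP in the gas phase. A third figure is a reaction energy that comes to -59.5 kcal/mol in electronic energy between the separate, relaxed molecules of the two sides at ωB97M-V/def2-TZVP//B3LYP-D3(BJ)/def2-SVP in the gas phase. The blind forecast of -46.0 kcal/mol for the reaction energy in electronic energy between the separate, relaxed molecules of the two sides at ωB97M-V/def2-TZVP//B3LYP-D3(BJ)/def2-SVP in the gas phase was 13.5 kcal/mol too high.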